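`c1cc(/[C:6](=[CH:1]\COC[CH:2]=[CH2:3])[CH:4]=[CH2:5])ccn1`

How does the alkene at the end of the ether chain in this pyridine close onto the two double bonds at the other end?

Start with what is drawn. C6 carries a pyridine ring, joined through the ring carbon opposite the nitrogen, and it also carries the vinyl group made of C4 and C5. C1 is doubly bonded to C6. From C1 a methylene leads to the ether oxygen, and a second methylene leads on to C2. C2 is doubly bonded to C3, a methylene end. Here is the step as drawn: `c1cc(/[C:6](=[CH:1]\COC[CH:2]=[CH2:3])[CH:4]=[CH2:5])ccn1>>c1cc([C:6]2=[CH:4][CH2:5][CH2:3][C@H:2]3COC[C@@H:1]32)ccn1`. The step drawn here, read from left to right, is an intramolecular Diels-Alder reaction.

Two bonds form, C1-C2 and C5-C3. C6-C4 rises to a double bond, while C1-C6, C4-C5 and C2-C3 each drop to a single bond. The product as drawn holds a six-membered carbon ring fused to a five-membered ring that contains the oxygen.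

What could one foresee from these structures alone? The forecaster reasoned that both reacting partners were essentially unactivated. It concluded that the step should run in one stage, with both new bonds growing through a single transition state and no intermediate. The forecaster argued that the short tether would hold C1 and C2 close, so C1-C2 should change before C5-C3. The forecaster thought the trans mode would make the tether twist more, and it reasoned that this would push the barrier up. It expected the transition state to lie central on the path.

Now let us follow the path itself. The level is B3LYP-D3(BJ)/def2-SVP in the gas phase and the energies are given in electronic energy, unless something else is named; a barrier is counted from the minimum at the reactant end of the path. Bond orders are Wiberg bond orders in the IAO basis. Look at the distance between C1 and C2 and the distance between C5 and C3. 4% into the stretch of the path in which the bonds change, the electronic energy at B3LYP-D3(BJ)/def2-SVP in the gas phase stands at 10.7 kcal/mol above the minimum at the reactant end of the path; C1-C2 is 2.61 Å long (bond order 0.06), C5-C3 is 2.85 Å long (0.05).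

Where does the transition state lie on this path? The transition state comes at 48% of the stretch of the path in which the bonds change. The blind forecast that the transition state would be central does not hold: judged by how far the bond changes have come, the transition state is early.

And how high is that saddle point? The calculation puts the climb at a 19.0 kcal/mol barrier in electronic energy above the minimum at the reactant end of the path at B3LYP-D3(BJ)/def2-SVP in the gas phase. Beside it stands a 24.5 kcal/mol barrier in electronic energy above the minimum at the reactant end of the path at ωB97M-V/def2-TZVP//B3LYP-D3(BJ)/def2-SVP in the gas phase. As for that height, the blind forecast of 26.0 kcal/mol for the barrier in electronic energy above the minimum at the reactant end of the path at B3LYP-D3(BJ)/def2-SVP in the gas phase lies 7.0 kcal/mol over the calculated value.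

Do the two new bonds change together or one after the other? C1-C2 is half changed at 57% of the stretch of the path in which the bonds change; C5-C3 is half changed at 57% of that stretch. The sequence: the blind forecast that C1-C2 would change before C5-C3 along the path stays open: the calculation does not settle it. The forecast that the path would run in one stage holds: the path has a single stage.

Then look again at C1-C2 and C5-C3 on the other side of the saddle point. 75% into the stretch of the path in which the bonds change, the electronic energy at B3LYP-D3(BJ)/def2-SVP in the gas phase stands at 4.1 kcal/mol above the minimum at the reactant end of the path; C1-C2 is 1.89 Å long (bond order 0.74), C5-C3 is 1.99 Å long (0.78). At 75% of that stretch the path is not yet at its end: the energy there lies 42.2 kcal/mol above the minimum at the product end of the path. The step has a reaction energy of -38.1 kcal/mol in electronic energy between the minima at the two ends of the path at B3LYP-D3(BJ)/def2-SVP in the gas phase.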